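Look at the step `CC(C)C[CH2:3][C:4][N:1](C)C>>CC(C)C/[CH:3]=[CH:4]\[N:1](C)C` and tell me which bonds have to be made and broken: H3-C4 forms and H3-C3 breaks. As drawn, from left to right, this step is a 1,2-shift of hydrogen in a singlet carbene. What do you see on the left? C4 carries N1 with its two methyl groups and is joined to C3, while C3 carries an isobutyl group, H3 and a second hydrogen. C4 has no hydrogen at all on that side. And on the right? The former H3 stands on C4, one hydrogen remains on C3, and C3-C4 rises to a double bond. N1 stays on C4, and the isobutyl group stays on C3.

Where do the structures for this step come from? The saddle point and the minima on both sides were optimised at B3LYP-D3(BJ)/def2-SVP, and every other level you meet today is a single point on those structures. Two questions are open for you now. How high above the reactant does the saddle point lie, with H3 on its way between C3 and C4? And what energy separates the two ends of the step?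

Here the level is B3LYP-D3(BJ)/def2-SVP in the gas phase, energies are told in electronic energy and a barrier is measured from the reactant at its lowest located minimum, save where something else is named. For the climb to the saddle point, the calculation gives a barrier of 31.2 kcal/mol above the reactant at its lowest located minimum, in electronic energy at B3LYP-D3(BJ)/def2-SVP in the gas phase. The step as a whole comes out with a reaction energy of -31.5 kcal/mol between the reactant and the product, each at its lowest located minimum, in electronic energy at B3LYP-D3(BJ)/def2-SVP in the gas phase.

What happens to these two numbers at another level? Take M06-2X/6-311+G(d,p) next. Its single point puts the saddle point at a barrier of 32.4 kcal/mol above the reactant at its lowest located minimum, in electronic energy at M06-2X/6-311+G(d,p)//B3LYP-D3(BJ)/def2-SVP in the gas phase. With B3LYP-D3(BJ)/def2-SVP as the reference, M06-2X/6-311+G(d,p)//B3LYP-D3(BJ)/def2-SVP gives a barrier, counted from the reactant at its lowest located minimum, that is 1.2 kcal/mol higher, in electronic energy in the gas phase. Between the two ends of the step stands a reaction energy of -28.9 kcal/mol between the reactant and the product, each at its lowest located minimum, in electronic energy at M06-2X/6-311+G(d,p)//B3LYP-D3(BJ)/def2-SVP in the gas phase.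

And the third level? Turn now to PBE0-D3(BJ)/def2-SVP. For the same saddle point you get a barrier of 29.1 kcal/mol above the reactant at its lowest located minimum, in electronic energy at PBE0-D3(BJ)/def2-SVP//B3LYP-D3(BJ)/def2-SVP in the gas phase. With B3LYP-D3(BJ)/def2-SVP as the reference, PBE0-D3(BJ)/def2-SVP//B3LYP-D3(BJ)/def2-SVP gives a barrier, counted from the reactant at its lowest located minimum, that is 2.1 kcal/mol lower, in electronic energy in the gas phase. The two ends of the step are then separated by a reaction energy of -32.0 kcal/mol between the reactant and the product, each at its lowest located minimum, in electronic energy at PBE0-D3(BJ)/def2-SVP//B3LYP-D3(BJ)/def2-SVP in the gas phase.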